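`C/[N+:5]([O-:7])=[CH:6]/c1ccc(F)cc1.COC[C:3]#[CH:8]`

I start with the ring in which the bonds change. It has five atoms: C6, N5 and O7 from one partner, C3 and C8 from the other. I write the reaction down as drawn: `C/[N+:5]([O-:7])=[CH:6]/c1ccc(F)cc1.COC[C:3]#[CH:8]>>COC[C:3]1=[CH:8][O:7][N:5](C)[C@@H:6]1c1ccc(F)cc1`. As drawn, from left to right, this step is a 1,3-dipolar cycloaddition of a nitrone to an alkyne.

Now I read the left partner, `C/[N+:5]([O-:7])=[CH:6]/c1ccc(F)cc1`. N5 carries a methyl group and the formal positive charge. O7 is bonded to N5 and carries the formal negative charge. N5 is doubly bonded to C6. C6 bears one hydrogen and the fluorinated benzene ring. That is the three-atom part of the ring.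

Next comes the right partner, `COC[C:3]#[CH:8]`. C3 and C8 share the triple bond. C8 bears the terminal hydrogen. C3 bears the methoxymethyl chain. That is the two-atom part.

Then the product, `COC[C:3]1=[CH:8][O:7][N:5](C)[C@@H:6]1c1ccc(F)cc1`. I trace the ring: C3, C8, O7, N5, C6, and back to C3. Two bonds form: C6-C3 and O7-C8. C6-N5 drops to a single bond. C3-C8 stands in the ring as a double bond, where the partner had a triple bond. Both formal charges are gone. C6 is now a stereocentre, with its hydrogen, the fluorinated ring, N5 and C3 around it. The methoxymethyl chain stays on C3, and the hydrogen stays on C8.

That settles the structures. Now the path, and I fix my terms. Unless something else is named, barriers are counted from the complex of the two partners and given in electronic energy, in the gas phase, at B3LYP-D3(BJ)/def2-SVP. Bond orders are Wiberg bond orders in the IAO basis.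

I watch two contacts, C6-C3 and O7-C8. 3% of the way along the stretch of the path in which the bonds change, the electronic energy at B3LYP-D3(BJ)/def2-SVP in the gas phase lies 8.1 kcal/mol above the complex of the two partners; C6-C3 measures 2.65 Å (bond order 0.05), O7-C8 measures 2.42 Å (0.08).

I commit to the climb now. Where does the transition state lie? The transition state comes at 41% of the stretch of the path in which the bonds change. How high does it stand? In the calculation, the climb comes out as a barrier of 17.5 kcal/mol in electronic energy above the complex of the two partners at B3LYP-D3(BJ)/def2-SVP in the gas phase. Beside it stands a barrier of 20.2 kcal/mol in electronic energy above the complex of the two partners at ωB97M-V/def2-TZVP//B3LYP-D3(BJ)/def2-SVP in the gas phase. How far have the bond changes come there? Judged by how far the bond changes have come at the transition state, 33% on average (under 40% early, over 60% late), the transition state is early; the per cent of the stretch says where it lies on the way, which is another measure. Along the path the bonds change in one stage.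

I turn again to C6-C3 and O7-C8. 97% of the way along the stretch of the path in which the bonds change, the electronic energy at B3LYP-D3(BJ)/def2-SVP in the gas phase lies 27.2 kcal/mol below the complex of the two partners; C6-C3 measures 1.59 Å (bond order 0.92), O7-C8 measures 1.43 Å (1.00). From the point at 97% of that stretch the energy has 10.5 kcal/mol yet to fall to the minimum at the product end of the path. I note a reaction energy of -37.7 kcal/mol in electronic energy between the minima at the two ends of the path at B3LYP-D3(BJ)/def2-SVP in the gas phase.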